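`CO[c:6]1[cH:4][cH:2]o[cH:5]1.O=C[CH:1]=[CH2:8]`

Two new carbon-carbon bonds have to be made here: C2-C1 forms and C5-C8 forms. C2 and C5 are the two ring carbons next to the oxygen in the furan `CO[c:6]1[cH:4][cH:2]o[cH:5]1`, and C1 and C8 are the two alkene carbons of `[CH2:8]=[CH:1]C=O`, with the aldehyde group standing on C1. Nothing is cut outright. Inside the furan, C2-C4 drops to a single bond and C6-C5 drops to a single bond, while C4-C6 rises to a double bond. In the other molecule, C1-C8 drops to a single bond. The methoxy group stays on C6, next to C5. With labels, the whole step is `CO[c:6]1[cH:4][cH:2]o[cH:5]1.O=C[CH:1]=[CH2:8]>>CO[C:6]1=[CH:4][C@@H:2]2O[C@H:5]1[CH2:8][C@@H:1]2C=O`, and the product `CO[C:6]1=[CH:4][C@@H:2]2O[C@H:5]1[CH2:8][C@@H:1]2C=O` keeps the furan oxygen as a bridge between C2 and C5.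

At the saddle point the reacting atoms form a ring of six atoms, the approach is endo, and the aldehyde partner is s-cis. The saddle point and the minima on both sides were optimised at B3LYP-D3(BJ)/def2-SVP in the gas phase; each of the other levels is a single-point energy on those structures.

What does a chemist reading such a result want to know? How high is the barrier at the level that gave the structures? What do the two other levels make of the same step? And how many kilocalories separate each of them from the starting level?

A word on convention comes before any energy: energies are given in electronic energy at B3LYP-D3(BJ)/def2-SVP in the gas phase, unless something else is named, and a barrier is counted from the separated molecules.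

As for the barriers, keeping the structures of the saddle point and of the minima on both sides as B3LYP-D3(BJ)/def2-SVP gave them, the barrier in electronic energy above the separated molecules in the gas phase is 3.3 kcal/mol at B3LYP-D3(BJ)/def2-SVP, 6.4 kcal/mol at ωB97X-D/def2-SVP and 10.5 kcal/mol at ωB97X-D/def2-TZVP.

The reaction energies follow in the same order of levels. The level of the optimisation gives a reaction energy of -14.4 kcal/mol in electronic energy between the separate, relaxed molecules of the two sides at B3LYP-D3(BJ)/def2-SVP in the gas phase. The next one returns a reaction energy of -20.6 kcal/mol in electronic energy between the separate, relaxed molecules of the two sides at ωB97X-D/def2-SVP//B3LYP-D3(BJ)/def2-SVP in the gas phase. The third comes out with a reaction energy of -16.1 kcal/mol in electronic energy between the separate, relaxed molecules of the two sides at ωB97X-D/def2-TZVP//B3LYP-D3(BJ)/def2-SVP in the gas phase.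

That leaves the shifts in the barrier. Set against B3LYP-D3(BJ)/def2-SVP, ωB97X-D/def2-SVP//B3LYP-D3(BJ)/def2-SVP raises the barrier, counted from the separated molecules, by 3.1 kcal/mol, both in electronic energy in the gas phase. Set against B3LYP-D3(BJ)/def2-SVP, ωB97X-D/def2-TZVP//B3LYP-D3(BJ)/def2-SVP raises the barrier, counted from the separated molecules, by 7.2 kcal/mol, both in electronic energy in the gas phase.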